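Read from left to right, `CC(C)C[C:7]1=[CH:3][CH2:1][C:2](=O)[O:4][C@H:6]1C>>CC(C)C/[C:7]([CH:3]=[CH2:1])=[CH:6]/C.O=[C:2]=[O:4]` starts from a ring with substituents on two neighbouring carbons: an isobutyl group on C7 and a methyl group on C6. C6 also bears one hydrogen and is a stereocentre as drawn, and its bond to the ring oxygen O4 places it on the alkyl side of the ester group. As drawn, from left to right, this step is a retro-hetero-Diels-Alder loss of carbon dioxide from a 3,6-dihydro-2-pyranone to a diene. The reactant `CC(C)C[C:7]1=[CH:3][CH2:1][C:2](=O)[O:4][C@H:6]1C` is one molecule, and its ring holds five carbons and one oxygen. Its carbon-carbon double bond lies between C3 and C7, and C1 is a methylene group joined to C3 and to the carbonyl carbon C2. The product side holds two molecules, the diene `[CH2:1]=[CH:3]/[C:7](=[CH:6]\C)CC(C)C` and carbon dioxide `O=[C:2]=[O:4]`. The ring opens at two places: C1-C2 breaks and C6-O4 breaks. The carbon dioxide consists of C2, O4 and the carbonyl oxygen, and O4-C2 rises to a double bond. In the diene, C3-C7 drops to a single bond, while C1-C3 and C7-C6 each rise to a double bond. C1 is now the methylene end of a vinyl group on C7. C6 is an alkene carbon and no longer a stereocentre, and the diene is drawn with its methyl group trans to the isobutyl group across C7-C6. The class is one in which one molecule becomes two; both reaction energies are taken between the separate, relaxed molecules of the two sides, the reactant side's energy being taken off the product side's; geometries, harmonic frequencies and energies are all computed at B3LYP-D3(BJ)/def2-SVP in the gas phase; 298.15 K, every species an ideal gas at 1 atm. This step's reaction energy: 5.2 kcal/mol in electronic energy, -9.3 kcal/mol in free energy; the correction is -14.5 kcal/mol. -12.2 kcal/mol is the entropy term by itself: splitting one molecule into two trades vibration for translation and rotation; beside the entropy term stands -2.3 kcal/mol of zero-point energy and thermal enthalpy. Over 8,144 computed steps of every class in which one molecule becomes two (up to 24 non-hydrogen atoms), the median correction is -15.1 kcal/mol, four in five from -17.1 kcal/mol to -13.3 kcal/mol; for a similar step of a class not counted here: take 15.1 kcal/mol off its electronic reaction energy; margin 2.0 kcal/mol. The margin is too narrow for some kinds of splitting, though, which take off about 18 kcal/mol. Set apart as this class, 492 counted steps show a median correction of -14.5 kcal/mol, with -15.2 kcal/mol to -13.7 kcal/mol for four in five; this step's own correction lies inside that range. With the class known, take 14.5 kcal/mol off a further step's electronic reaction energy to get the one in free energy, with a margin of 0.8 kcal/mol (how far that range reaches from its median); both margins are on the correction between the two kinds of energy, neither on the level's own error. On this step, by the count of molecules alone, 5.2 kcal/mol less 15.1 kcal/mol gives -9.9 kcal/mol, 0.6 kcal/mol from the computed -9.3 kcal/mol: inside the count's margin of 2.0 kcal/mol. The class's rule on this step: 5.2 kcal/mol less 14.5 kcal/mol gives -9.3 kcal/mol, which is the computed value to the tenth; the nearer estimate is the class's.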